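`FC(F)[C:8]#[N+:7][S-:2].C[C:9](C)=[CH:1]c1ncco1>>C[C:9]1(C)[S:2][N:7]=[C:8](C(F)F)[C@H:1]1c1ncco1`

`[CH:8]#[N+:7][S-:2].C[C:9](C)=[CH:1]c1ncco1>>C[C:9]1(C)[S:2][N:7]=[CH:8][C@@H:1]1c1ncco1`

Each of the two reactions drawn here, read from left to right, is a 1,3-dipolar cycloaddition of a nitrile sulfide to an alkene.

In both the difluoromethyl member and the hydrogen member, the alkene is the same molecule. An oxazole ring carries the alkene carbon C1 on the ring carbon between its nitrogen and oxygen. C1 has one hydrogen and is double-bonded to C9, and C9 carries two methyl groups. The other partner in both is a chain of three atoms, C8, N7 and S2, with a triple bond between C8 and N7, a formal plus charge on N7 and a formal minus charge on S2.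

The ends of that chain join the ends of the alkene: C8-C1 forms, and S2-C9 forms. No bond breaks as drawn. C1-C9 drops to a single bond. C8-N7, triple in the starting material, is drawn double in the product. The sulfur stays bonded to the nitrogen, and both formal charges are gone.

The one change from member to member is the group on C8. The difluoromethyl member has a difluoromethyl group there, and the hydrogen member has a hydrogen atom. The group therefore sits directly on a reacting atom, one that gains a bond to C1.

Each product is a five-membered ring of one sulfur, one nitrogen and three carbons. The ring runs C9, S2, N7, C8, C1 and back to C9. The two methyl groups remain on C9, and the oxazole ring and one hydrogen remain on C1.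

Both members' barriers are counted from the separated molecules; all barriers here are electronic energies from one level, B3LYP-D3(BJ)/def2-SVP; one set of geometries, from the gas phase, serves both media; a gap is called only where it is larger than 1.0 kcal/mol.

The barriers in the gas phase are 3.3 kcal/mol for the difluoromethyl member and 7.1 kcal/mol for the hydrogen member, a gap of 3.8 kcal/mol with the difluoromethyl member as the lower.

For the difluoromethyl member the barrier in a conductor-like polarizable continuum model of acetonitrile is 6.2 kcal/mol, for the hydrogen member it is 9.8 kcal/mol: the two lie 3.6 kcal/mol apart, and the difluoromethyl member has the lower barrier.

The barriers move by +2.9 kcal/mol for the difluoromethyl member and by +2.7 kcal/mol for the hydrogen member between the gas phase and the conductor-like model of acetonitrile; taken as the hydrogen member's barrier less the difluoromethyl member's, the gap is +3.8 kcal/mol in the gas phase and +3.6 kcal/mol in the conductor-like model of acetonitrile, a move of 0.2 kcal/mol.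

Taking the counted pairs of the class together, 522 pairs of 364 reactions, the median size of a barrier's move is 2.9 kcal/mol, that of a gap's move 0.6 kcal/mol; 1.2 kcal/mol or less holds for eight of ten gaps; 284 of the pairs have a gap that is called in the gas phase: in the conductor-like model of acetonitrile the order is kept in 235 of these, turned round in 1 and too close to call in 48; the count holds this pair too.

If a further pair of this class is in question, the estimate of the gap in the conductor-like model of acetonitrile is the gap in the gas phase, to within 1.2 kcal/mol in eight cases of ten; a single barrier is another matter: its median move, 2.9 kcal/mol, is at least twice the gap's, 0.6 kcal/mol; these numbers leave aside how near the continuum model comes to the truth.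

With 0.2 kcal/mol, the move of this pair's gap lies within the 1.2 kcal/mol that eight of ten keep; the difluoromethyl member has the lower barrier in the gas phase and in the conductor-like model of acetonitrile alike: the order holds.

How often such an estimate holds was counted on some computed cases of the class; for further cases it may hold less often.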